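`C=[C:3]([O:4]N)/[C:8](C)=[C:5](/C)N`

I start with the atoms. C3 carries a methylene end and O4, and O4 carries an amino group. C3 is joined to C8, which bears a methyl group. C8 is double-bonded to C5, and C5 bears a methyl group and an amino group. The reaction as drawn is `C=[C:3]([O:4]N)/[C:8](C)=[C:5](/C)N>>C=[C:3]=[C:8](C)[C:5](C)(N)[O:4]N`.

Now I read across the arrow. O4 has left C3 and is bonded to C5. So C5-O4 forms and C3-O4 breaks. C8-C5 drops to a single bond. C3-C8 rises to a double bond. C3 now has two double bonds, one to its methylene end and one to C8. C5 now has four single bonds: to its methyl group, its amino group, O4 and C8. All four changes belong to the same step. At the saddle point the reacting atoms form a ring of four atoms: C3, O4, C5 and C8.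

That settles the structures. I turn to the levels. The saddle point and the minima on both sides were optimised at B3LYP-D3(BJ)/def2-SVP. I take B3LYP/def2-SVP and ωB97M-V/def2-TZVP as single points on those geometries. What does going to each of these two levels do to the barrier? How high is the barrier at each level? What is the reaction energy at each?

I settle the counting now: barriers are counted from the minimum at the reactant end of the path; unless something else is named they are given in electronic energy, in the gas phase, at B3LYP-D3(BJ)/def2-SVP.

The shifts come next. Going from B3LYP-D3(BJ)/def2-SVP to B3LYP/def2-SVP//B3LYP-D3(BJ)/def2-SVP, in electronic energy in the gas phase, moves the barrier, counted from the minimum at the reactant end of the path, by 0.7 kcal/mol, which counts as about the same. Now the remaining level. Going from B3LYP-D3(BJ)/def2-SVP to ωB97M-V/def2-TZVP//B3LYP-D3(BJ)/def2-SVP, in electronic energy in the gas phase, moves the barrier, counted from the minimum at the reactant end of the path, by 1.0 kcal/mol, which counts as about the same.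

How high is the barrier itself? On the geometries optimised at B3LYP-D3(BJ)/def2-SVP, the saddle point's and those of the minima on both sides, the barrier in electronic energy above the minimum at the reactant end of the path in the gas phase comes to 55.7 kcal/mol at B3LYP-D3(BJ)/def2-SVP, 56.4 kcal/mol at B3LYP/def2-SVP and 56.6 kcal/mol at ωB97M-V/def2-TZVP.

I turn to the two ends of the path, with the product on the right of the arrow. The calculation puts the step at a reaction energy of 14.6 kcal/mol in electronic energy between the minima at the two ends of the path at B3LYP-D3(BJ)/def2-SVP in the gas phase. Beside it stands a reaction energy of 15.1 kcal/mol in electronic energy between the minima at the two ends of the path at B3LYP/def2-SVP//B3LYP-D3(BJ)/def2-SVP in the gas phase. The third entry is a reaction energy of 10.1 kcal/mol in electronic energy between the minima at the two ends of the path at ωB97M-V/def2-TZVP//B3LYP-D3(BJ)/def2-SVP in the gas phase.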